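`[H]/N=[C:7](\C)[O:9]/[C:6](C)=[CH:1]/O`

The forecaster thought at once of a shift of C7 from oxygen to carbon. The structures themselves show what has to happen. In the reactant `[H]/N=[C:7](\C)[O:9]/[C:6](C)=[CH:1]/O` the imine carbon C7 hangs on O9, which in turn sits on C6, and C6 is doubly bonded to C1, the carbon that bears the hydroxyl group. In the product `[H]/N=[C:7](\C)[C@@H:1](O)[C:6](C)=[O:9]` the same C7 is attached to C1. C7-C1 forms and C7-O9 breaks. C6-O9 rises to a double bond, and C6-C1 drops to a single bond. The reacting atoms C7, O9, C6 and C1 close a ring of four atoms at the transition state.

The forecaster reasoned that a ring this small would make the migration demanding. It expected some relief from the nature of the migrating carbon, which it thought to be electrophilic and able to accept C1 through the imine system and the nitrogen lone pair. The hydroxyl group on C1 should, in the forecaster's view, make that carbon ready to attack, but this is mistaken: as a π donor, the group instead raises the nucleophilicity of the far carbon, C6. Weighing the small ring against this supposed pairing, the forecaster expected a barrier above that of an ordinary sigmatropic shift through a roomier ring but below that of a formally forbidden one. For the geometry, the forecaster pictured both partial bonds as stretched, and it thought that the breaking bond would be clearly lengthened from its usual single-bond value. Bond making and bond breaking were assumed to be comparably advanced, so the forecaster expected a transition state in the middle of the path.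

The geometry comes first in the calculation, where the path has a single stage. The carbon-carbon contact is the one to look at to begin with: the optimised saddle point has C7-C1 measuring 1.96 Å at the transition state, against C7-C1 measuring 1.53 Å at the product end of the path. On this distance, the blind forecast of 2.05 Å for C7-C1 at the transition state was 0.09 Å too long, which counts as a hit. The carbon-oxygen bond starts with C7-O9 measuring 1.36 Å at the reactant end of the path, and the saddle point shows C7-O9 measuring 1.58 Å at the transition state. The forecast of 1.90 Å for C7-O9 was 0.32 Å too long.

Lengths say only part of what the electrons are doing, and for the rest a convention is needed: by bond order is meant the Wiberg bond order in the IAO basis, by charge the IAO charge, at B3LYP-D3(BJ)/def2-SVP. The calculation assigns a bond order of 0.40 for C7-C1 at the transition state and a bond order of 0.69 for C7-O9. The two bonds of the enol frame come out with a bond order of 1.26 for C6-O9 and a bond order of 1.26 for C6-C1. Expressed as progress, C7-C1 has covered 41% of the way to its product bond order, and C7-O9 has covered 34% of the way to its product bond order. For the pair, the two forming and breaking bonds have made 37% of their change in bond order on average, and the analysis returns a synchronicity of 0.91 at the transition state. Regarding the place of the saddle point on the path, the blind forecast that the transition state would be central does not hold: the transition state is early.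

The charges on the reacting atoms can be followed from the same analysis. The migrating carbon carries 0.36 e on C7 at the reactant end of the path and 0.33 e on C7 at the transition state. The oxygen it leaves has -0.33 e on O9 at the reactant end of the path and -0.36 e on O9 at the transition state. The carbon it goes to bears 0.04 e on C1 at the reactant end of the path and -0.01 e on C1 at the transition state.

There remain the energies, and here energies are given in electronic energy at M06-2X/def2-TZVP//B3LYP-D3(BJ)/def2-SVP in the gas phase, unless something else is named, and a barrier is counted from the minimum at the reactant end of the path. Across the whole step the computation yields a reaction energy in electronic energy between the minima at the two ends of the path at M06-2X/def2-TZVP//B3LYP-D3(BJ)/def2-SVP in the gas phase that comes to -13.4 kcal/mol. The four-membered saddle point stands at a barrier of 65.8 kcal/mol in electronic energy above the minimum at the reactant end of the path at M06-2X/def2-TZVP//B3LYP-D3(BJ)/def2-SVP in the gas phase. As to the height of this climb, the blind forecast of 36.0 kcal/mol for the barrier in electronic energy above the minimum at the reactant end of the path at M06-2X/def2-TZVP//B3LYP-D3(BJ)/def2-SVP in the gas phase was 29.8 kcal/mol too low.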